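Begin with the ring of reacting atoms at the saddle point: what has to be known is which atoms stand in it. The reaction as drawn is `CO[C:5](=[CH2:4])[O:7][CH2:9][C:1]#[C:2]Cc1ccccc1>>CO[C:5]([CH2:4][C:2](Cc1ccccc1)=[C:1]=[CH2:9])=[O:7]`. As drawn, from left to right, this step is a propargyl Claisen-type [3,3]-sigmatropic rearrangement to an allene. Reading the labels, the chain runs C4, C5, O7, C9, C1, C2, and at the saddle point these six atoms form the ring, closed across the gap between C4 and C2.

What must change within it? The drawing answers that much. C4-C2 forms and O7-C9 breaks. C5-O7 rises to a double bond, C4-C5 drops to a single bond, and C9-C1 rises to a double bond. C1-C2 is drawn triple in the reactant and double in the product.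

The drawing carries no energies, though. The saddle point and the minima on both sides were optimised at B3LYP-D3(BJ)/def2-SVP in the gas phase, and each further level here is a single point on those structures. Two things are open: how high is the barrier, and how far does its number differ from level to level?

What follows is electronic energy at B3LYP-D3(BJ)/def2-SVP in the gas phase, with each barrier counted from the minimum at the reactant end of the path, wherever nothing else is named. The geometry's own level gives the step a barrier of 17.2 kcal/mol in electronic energy above the minimum at the reactant end of the path at B3LYP-D3(BJ)/def2-SVP in the gas phase. For the whole step the calculation has a reaction energy that comes to -41.8 kcal/mol in electronic energy between the minima at the two ends of the path at B3LYP-D3(BJ)/def2-SVP in the gas phase.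

A sceptic asks next what one added term does to that barrier. At B3LYP-D3(BJ)/def2-SVP, in electronic energy, the D3(BJ) dispersion term lowers the barrier, counted from the minimum at the reactant end of the path, by 3.0 kcal/mol. With that term removed, the step shows a barrier of 20.2 kcal/mol in electronic energy above the minimum at the reactant end of the path at B3LYP/def2-SVP//B3LYP-D3(BJ)/def2-SVP in the gas phase. The whole step then has a reaction energy that comes to -40.5 kcal/mol in electronic energy between the minima at the two ends of the path at B3LYP/def2-SVP//B3LYP-D3(BJ)/def2-SVP in the gas phase.

What number comes from a different functional on the same basis set? The next level assigns the step a barrier of 18.6 kcal/mol in electronic energy above the minimum at the reactant end of the path at PBE0-D3(BJ)/def2-SVP//B3LYP-D3(BJ)/def2-SVP in the gas phase. With B3LYP-D3(BJ)/def2-SVP as the reference, PBE0-D3(BJ)/def2-SVP//B3LYP-D3(BJ)/def2-SVP gives a barrier, counted from the minimum at the reactant end of the path, that is 1.4 kcal/mol higher, in electronic energy in the gas phase. Across the whole step it gives a reaction energy that comes to -43.4 kcal/mol in electronic energy between the minima at the two ends of the path at PBE0-D3(BJ)/def2-SVP//B3LYP-D3(BJ)/def2-SVP in the gas phase.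

And a third functional, still on that basis set? Here the step has a barrier of 22.5 kcal/mol in electronic energy above the minimum at the reactant end of the path at ωB97X-D/def2-SVP//B3LYP-D3(BJ)/def2-SVP in the gas phase. With B3LYP-D3(BJ)/def2-SVP as the reference, ωB97X-D/def2-SVP//B3LYP-D3(BJ)/def2-SVP gives a barrier, counted from the minimum at the reactant end of the path, that is 5.3 kcal/mol higher, in electronic energy in the gas phase. The whole step stands at a reaction energy that comes to -42.9 kcal/mol in electronic energy between the minima at the two ends of the path at ωB97X-D/def2-SVP//B3LYP-D3(BJ)/def2-SVP in the gas phase.

One question remains: what happens when this functional stays and the basis set changes? The step now shows a barrier of 22.1 kcal/mol in electronic energy above the minimum at the reactant end of the path at ωB97X-D/def2-TZVP//B3LYP-D3(BJ)/def2-SVP in the gas phase. With B3LYP-D3(BJ)/def2-SVP as the reference, ωB97X-D/def2-TZVP//B3LYP-D3(BJ)/def2-SVP gives a barrier, counted from the minimum at the reactant end of the path, that is 4.9 kcal/mol higher, in electronic energy in the gas phase. For the whole step, the last level gives a reaction energy that comes to -42.3 kcal/mol in electronic energy between the minima at the two ends of the path at ωB97X-D/def2-TZVP//B3LYP-D3(BJ)/def2-SVP in the gas phase.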